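Two bonds have to be made in `FC(F)[C:9](/[CH:3]=[CH:8]/CCC[CH:5]=[CH2:4])=[CH2:6]>>FC(F)[C:9]1=[CH:3][C@H:8]2CCC[C@H:5]2[CH2:4][CH2:6]1`: C8-C5 and C6-C4. None of the bonds drawn in the reactant breaks outright. C8-C3, C9-C6 and C5-C4 each drop to a single bond, and C3-C9 rises to a double bond. In the reactant, a chain of three methylene groups links C8 to C5, while C6 and C4 are the two methylene ends. As drawn, the product holds a six-membered ring of C9, C3, C8, C5, C4 and C6, and a five-membered ring that shares C8-C5 with it; the difluoromethyl group remains on C9. The step drawn here, read from left to right, is an intramolecular Diels-Alder reaction.

The saddle point and the minima on both sides were optimised at B3LYP-D3(BJ)/def2-SVP in the gas phase, and the ring fusion at this saddle point is cis. Every other level discussed here is a single point on those geometries. What barrier does the geometry's own level give? What do the single points give for the same step, and by how much does each differ? Unless something else is named, an energy here is an electronic energy at B3LYP-D3(BJ)/def2-SVP in the gas phase and a barrier is counted from the reactant at its lowest located minimum.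

This step has a barrier that comes to 19.9 kcal/mol in electronic energy above the reactant at its lowest located minimum at B3LYP-D3(BJ)/def2-SVP in the gas phase. The first single point gives a barrier that comes to 22.4 kcal/mol in electronic energy above the reactant at its lowest located minimum at M06-2X/6-31G(d)//B3LYP-D3(BJ)/def2-SVP in the gas phase. The second single point gives a barrier that comes to 19.5 kcal/mol in electronic energy above the reactant at its lowest located minimum at PBE0-D3(BJ)/def2-TZVP//B3LYP-D3(BJ)/def2-SVP in the gas phase.

Now the reaction energies, which connect the open chain to the two fused rings. The geometry's own level gives a reaction energy of -38.2 kcal/mol in electronic energy between the reactant and the product, each at its lowest located minimum at B3LYP-D3(BJ)/def2-SVP in the gas phase. The first single point gives a reaction energy of -43.4 kcal/mol in electronic energy between the reactant and the product, each at its lowest located minimum at M06-2X/6-31G(d)//B3LYP-D3(BJ)/def2-SVP in the gas phase. The second gives a reaction energy of -44.3 kcal/mol in electronic energy between the reactant and the product, each at its lowest located minimum at PBE0-D3(BJ)/def2-TZVP//B3LYP-D3(BJ)/def2-SVP in the gas phase.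

How far does each single-point barrier lie from the barrier at the level of the geometry? With B3LYP-D3(BJ)/def2-SVP as the reference, M06-2X/6-31G(d)//B3LYP-D3(BJ)/def2-SVP gives a barrier, counted from the reactant at its lowest located minimum, that is 2.5 kcal/mol higher, in electronic energy in the gas phase. For the second single point, with B3LYP-D3(BJ)/def2-SVP as the reference, PBE0-D3(BJ)/def2-TZVP//B3LYP-D3(BJ)/def2-SVP moves the barrier, counted from the reactant at its lowest located minimum, by no more than 0.4 kcal/mol, in electronic energy in the gas phase: the two values count as about the same.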